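A: The forecaster's first thought on seeing `[H]/[C-:2]=[O+:8]/[CH:1](O)[O:5][OH:4]` was of oxygen transfer within one molecule. It pictured C2, with its hydrogen and its lone pair, as a carbene-like carbon that would reach for the terminal oxygen of the hydroperoxy group.

B: Let me read the connectivity before we go on. C2 carries the formal negative charge and O8 the positive one. O8 is bonded to C1, and C1 bears a hydroxyl group and the O5 end of the hydroperoxy group. O4 is the outer oxygen, the one with the hydrogen.

A: Yes. As drawn, the step is `[H]/[C-:2]=[O+:8]/[CH:1](O)[O:5][OH:4]>>[CH:2]([OH:4])=[O:8].O[CH:1]=[O:5]`. C2-O4 forms, O4-O5 breaks, O8-C1 breaks, and two molecules of `O=CO` leave.

B: How did the forecaster get from there to a barrier?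

A: By three arguments. The forecaster reasoned that the peroxide bond is weak and would carry the main part of the breaking. It thought that the carbene-like carbon should be a strong nucleophile toward an electrophilic oxygen. It also expected the positive charge on O8 to be relieved as the link to C1 stretches. With two closed-shell acids as products, the forecaster judged that the step should be strongly downhill, and that the climb should therefore be low.

B: And the look of the saddle point?

A: The forecaster argued that a strongly downhill attack of this kind should have an early transition state. The new bond to O4 was expected to be still long there. The link between O8 and C1 was expected to stand only a little beyond its starting length, since the forecaster thought that it would break late in the motion.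

B: Then geometry first. What does the optimised saddle point have for the new bond?

A: It has a C2-O4 distance of 1.57 Å at the transition state, against a C2-O4 distance of 1.32 Å at the product end of the path. The blind forecast of 2.05 Å for C2-O4 at the transition state came out 0.48 Å too long.

B: And the peroxide bond next to it?

A: The path starts with an O4-O5 distance of 1.43 Å at the reactant end of the path and reaches an O4-O5 distance of 1.57 Å at the transition state.

B: Now the bond that ties the two future acids to each other.

A: For that one the calculation finds an O8-C1 distance of 1.47 Å at the reactant end of the path and then an O8-C1 distance of 1.39 Å at the transition state. On this length, the forecast of 1.60 Å for O8-C1 came out 0.21 Å too long.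

B: Lengths are one measure. How far have the bonds come in bond order?

A: A word on definitions: bond orders are Wiberg bond orders in the IAO basis and charges are IAO charges, at B3LYP-D3(BJ)/def2-SVP. Bond by bond, C2-O4 has made 68% of its change in bond order at the transition state, while O4-O5 has made 19% of its change in bond order. For the third, O8-C1 has made -21% of its change in bond order.

B: What are the bond orders themselves for the two breaking bonds?

A: Side by side, the bond order of O8-C1 at the transition state, 0.98, is larger than that of O4-O5, 0.80. In sequence, along the path O8-C1 lags behind C2-O4, and along the path O8-C1 lags behind O4-O5.

B: Do the charges move on the atoms of the new bond?

A: O4 goes from a charge of -0.34 e on O4 at the reactant end of the path to a charge of -0.14 e on O4 at the transition state. C2 has a charge of -0.16 e on C2 at the reactant end of the path and a charge of -0.17 e on C2 at the transition state.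

B: And O8, the atom with the formal positive charge?

A: There the computed values are a charge of -0.26 e on O8 at the reactant end of the path and a charge of -0.37 e on O8 at the transition state.

B: Where does all this place the saddle point along the way?

A: As a mean, the three forming and breaking bonds have made 22% of their change in bond order on average. Regarding its position, the blind forecast that the transition state would be early holds: this is an early transition state. Also, the path has a single stage.

B: Now the energies. Under which convention?

A: Here energies are given in electronic energy at M06-2X/def2-TZVP//B3LYP-D3(BJ)/def2-SVP in the gas phase, unless something else is named, and a barrier is counted from the minimum at the reactant end of the path. From end to end the step has a reaction energy of -147.7 kcal/mol in electronic energy between the minima at the two ends of the path at M06-2X/def2-TZVP//B3LYP-D3(BJ)/def2-SVP in the gas phase.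

B: How high is the climb, and does it depend on the functional?

A: One functional yields a 25.6 kcal/mol barrier in electronic energy above the minimum at the reactant end of the path at B3LYP-D3(BJ)/def2-SVP in the gas phase. A second yields a 28.0 kcal/mol barrier in electronic energy above the minimum at the reactant end of the path at ωB97M-V/def2-TZVP//B3LYP-D3(BJ)/def2-SVP in the gas phase. The third yields a 29.0 kcal/mol barrier in electronic energy above the minimum at the reactant end of the path at M06-2X/def2-TZVP//B3LYP-D3(BJ)/def2-SVP in the gas phase. The blind forecast of 14.0 kcal/mol for the barrier in electronic energy above the minimum at the reactant end of the path at M06-2X/def2-TZVP//B3LYP-D3(BJ)/def2-SVP in the gas phase came out 15.0 kcal/mol too low.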